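The question: what does the path from the open-chain ketene to the six-membered ring look like, how high is its barrier, and where does its transition state lie?

The reaction as drawn is `O=[C:3]=[CH:5]/[CH:8]=[C:1](/Oc1ccccc1)[CH:6]=[CH2:7]>>O=[C:3]1[CH2:7][CH:6]=[C:1](Oc2ccccc2)[CH:8]=[CH:5]1`. The step drawn here, read from left to right, is a six-electron ring closure of a dienylketene to a cyclohexa-2,4-dienone.

At the reactant end, the chain runs through six carbon atoms. C3 carries the oxygen and is doubly bonded to C5. C5 is singly bonded to C8, and C8 is doubly bonded to C1. C1 carries the phenoxy group and is singly bonded to C6, and C6 is doubly bonded to C7, the methylene end of the chain. C3 and C7 are the two ends of this chain, and they share no bond.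

The drawn product has a six-membered ring of carbon atoms with a carbonyl group. Its ring runs C3, C5, C8, C1, C6, C7 and back to C3. The phenoxy group stands on C1 in both structures, and none of its bonds is among those that change. No hydrogen moves.

Reading the two structures side by side, one bond forms: C3-C7 closes the ring. C5-C8 rises to a double bond, and so does C1-C6. C3-C5, C8-C1 and C6-C7 each drop to a single bond.

Energies are given in electronic energy at B3LYP-D3(BJ)/def2-SVP in the gas phase, unless something else is named, and a barrier is counted from the minimum at the reactant end of the path. The bond orders are of Wiberg's kind, in the IAO basis.

Take C3 and C7, the two atoms that must bond. 25% into the stretch of the path in which the bonds change, the electronic energy at B3LYP-D3(BJ)/def2-SVP in the gas phase stands at 6.9 kcal/mol above the minimum at the reactant end of the path; C3-C7 is 2.34 Å long (bond order 0.17).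

Where does the transition state lie? The transition state lies at 39% of the stretch of the path in which the bonds change. Judged by how far the bond changes have come, the transition state is early.

How high is the climb to it? The calculation gives a barrier in electronic energy above the minimum at the reactant end of the path at B3LYP-D3(BJ)/def2-SVP in the gas phase that comes to 8.0 kcal/mol. Beside it stands a barrier in electronic energy above the minimum at the reactant end of the path at ωB97M-V/def2-TZVP//B3LYP-D3(BJ)/def2-SVP in the gas phase that comes to 11.8 kcal/mol.

How many stages does the path have? The path has a single stage.

Where along the path does C3-C7 reach the middle of its change? C3-C7 reaches half of its change at 54% of the stretch of the path in which the bonds change.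

Now look again at C3-C7, the bond that closes the ring. 75% into the stretch of the path in which the bonds change, the electronic energy at B3LYP-D3(BJ)/def2-SVP in the gas phase stands at 6.8 kcal/mol below the minimum at the reactant end of the path; C3-C7 is 1.84 Å long (bond order 0.77). The point at 75% of that stretch is not the path's end: its energy stands 22.4 kcal/mol above the minimum at the product end of the path. The step as drawn comes with a reaction energy of -29.2 kcal/mol in electronic energy between the minima at the two ends of the path at B3LYP-D3(BJ)/def2-SVP in the gas phase.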